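Notes to self, reading the drawing first: `[CH:4](COc1[c:5]c(Br)c(COCc2c(c(c(c(c2Br)Br)O)O)Br)c(c1O)Br)=[CH2:6]>>Oc1c(O)c(Br)c(c(COCc2c([c:5]3c(c(c2Br)O)OC[CH:4][CH2:6]3)Br)c1Br)Br`. C5 is a ring carbon with an open valence, and its two ring neighbours carry the allyloxy oxygen and a bromine. C6 is the terminal methylene end of the allyl group, and C4 is the alkene carbon joined to the methylene next to that oxygen. The other ring, linked through the benzylic ether, holds no reacting atom. C6-C5 forms, and C6-C4 drops to a single bond. The product has a new oxygen-containing ring fused to the arene, with the open valence now on C4. The drawing shows an attack of an aryl radical on an allyl group that closes a six-membered ring.

From these structures one would expect the aryl radical to be very reactive, because its unpaired electron should sit in an orbital of high s character. The forecaster reasoned that a strong carbon-carbon sigma bond is gained at the cost of a pi bond, so the intrinsic barrier should be small. The forecaster argued that the tether adds a penalty. It expected the closure geometry to cost a little extra. An early transition state should keep the forming bond long. The forecaster reasoned that the ring constraint pulls that bond slightly shorter than in an open addition.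

The optimised transition state has C6-C5 of length 2.35 Å at the saddle beside C6-C4 at 1.34 Å at the transition state. The guess of 2.27 Å for C6-C5 was 0.08 Å too short. The reactant shows C6-C4 measuring 1.32 Å at the reactant end of the path. The product shows C6-C4 at 1.48 Å at the path's product end beside C6-C5 of length 1.51 Å in the path's last minimum.

Now for the height: the measure is gas-phase electronic energy, from the minimum at the start of the path. Both energies and geometries were produced by a neural network potential, OrbMol v2. The closure costs a 5.1 kcal/mol barrier. The blind forecast of 7.0 kcal/mol for the barrier proved 1.9 kcal/mol too high. The step comes with a reaction energy of -41.6 kcal/mol from start to end of the path. The barrier belongs to a single initial conformer. The potential imitates ωB97M-V with def2-TZVPD.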